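Look first at what sits on the reacting atoms. In `[CH2:8]=[CH:3][CH:1]=[O:7]` a terminal methylene, C8, is joined through C3 to the aldehyde carbon C1, which carries O7. In `CCO[CH:6]=[CH2:9]` the ethoxy group stands on C6, and C9 is a plain methylene end. What has to happen? C8-C6 forms and O7-C9 forms, so a ring of six atoms closes, giving `CCO[C@H:6]1[CH2:8][CH:3]=[CH:1][O:7][CH2:9]1`; the transition state is the exo one.

How high should the climb be? The forecaster reasoned that two pi bonds would have to be partly broken with no catalyst to help. It thought that the polar match between the two partners would make the climb cheaper than in an all-carbon case. For the reaction energy, the forecaster reasoned that two pi bonds would be traded for two sigma bonds, and it thought that giving up the carbonyl pi bond would take back some of the gain.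

Before any number, one convention: unless something else is named, an energy here is an electronic energy at ωB97M-V/def2-TZVP on geometries from B3LYP-D3(BJ)/def2-SVP in the gas phase, and a barrier is counted from the separated molecules. The calculation gives a barrier of 33.8 kcal/mol in electronic energy above the separated molecules at ωB97M-V/def2-TZVP//B3LYP-D3(BJ)/def2-SVP in the gas phase. On the barrier, the blind forecast of 21.5 kcal/mol for the barrier in electronic energy above the separated molecules at ωB97M-V/def2-TZVP//B3LYP-D3(BJ)/def2-SVP in the gas phase came out 12.3 kcal/mol too low. On the reaction energy, the blind forecast of -19.0 kcal/mol for the reaction energy in electronic energy between the separate, relaxed molecules of the two sides at ωB97M-V/def2-TZVP//B3LYP-D3(BJ)/def2-SVP in the gas phase came out 7.6 kcal/mol too high.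

Is that the only number you can quote for this saddle point? Take the kind of energy first. Zero-point energy is the vibrational energy that a molecule keeps even in its lowest state. The calculation says that going from electronic energy to electronic energy with zero-point energy at B3LYP-D3(BJ)/def2-SVP in the gas phase raises the barrier, counted from the separated molecules, by 2.3 kcal/mol. For the next kind, going from electronic energy to enthalpy at B3LYP-D3(BJ)/def2-SVP in the gas phase raises the barrier, counted from the separated molecules, by 1.1 kcal/mol. With free energy the calculation gives a barrier of 49.6 kcal/mol in free energy (harmonic, 1 atm) above the separated molecules at ωB97M-V/def2-TZVP//B3LYP-D3(BJ)/def2-SVP in the gas phase. Treat the low modes differently and you get a barrier of 49.7 kcal/mol in free energy (low modes after Grimme, 1 atm) above the separated molecules at ωB97M-V/def2-TZVP//B3LYP-D3(BJ)/def2-SVP in the gas phase. Change the standard state and you get a barrier of 47.8 kcal/mol in free energy (low modes after Grimme, 1 M) above the separated molecules at ωB97M-V/def2-TZVP//B3LYP-D3(BJ)/def2-SVP in the gas phase.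

And from where do you count? Start from the other zero and the calculation gives a barrier of 33.6 kcal/mol in electronic energy above the complex of the two partners at ωB97M-V/def2-TZVP//B3LYP-D3(BJ)/def2-SVP in the gas phase.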